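A: Start at the reactant end of the path, with every bond as drawn: `C[C:5]#[N+:7][N-:3][C:4](c1cccc(C#N)c1)=[O:8]>>C[c:5]1[n:7][n:3][c:4](-c2cccc(C#N)c2)[o:8]1`.

B: Walk me along the chain on the left.

A: It runs C5, N7, N3, C4, O8. C5 carries the methyl group and has a triple bond to N7, which bears the formal plus charge. N3 bears the formal minus charge and has a single bond to C4. C4 carries the aryl ring with its cyano group and has a double bond to O8.

B: And the right-hand side?

A: The two ends of that chain have joined: the right-hand structure holds a five-membered ring and is drawn with no formal charges.

B: Which bonds does that take?

A: C5-O8 is the new bond, and it closes the ring. C4-O8 drops to a single bond, C5-N7 drops from a triple to a double bond, and N3-C4 gains double-bond character. The methyl group stays on C5, and the aryl ring stays on C4.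

B: What do we call the step?

A: The step drawn here, read from left to right, is a ring closure of an N-acyl nitrile imine to a 1,3,4-oxadiazole.

B: Then the path. What conventions do we use?

A: Two come first. Unless something else is named, an energy here is an electronic energy at B3LYP-D3(BJ)/def2-SVP in the gas phase, and a barrier is counted from the minimum at the reactant end of the path. The bond orders are of Wiberg's kind, in the IAO basis.

B: Where does the transition state lie?

A: The transition state comes at 26% of the stretch of the path in which the bonds change. Look at C5-O8: at 26% of the stretch of the path in which the bonds change the electronic energy at B3LYP-D3(BJ)/def2-SVP in the gas phase is 7.1 kcal/mol above the minimum at the reactant end of the path, with C5-O8 at 2.30 Å (bond order 0.21).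

B: How high is the barrier?

A: The climb comes out as a 7.1 kcal/mol barrier in electronic energy above the minimum at the reactant end of the path at B3LYP-D3(BJ)/def2-SVP in the gas phase. Beside it stands a 5.1 kcal/mol barrier in electronic energy above the minimum at the reactant end of the path at ωB97M-V/def2-TZVP//B3LYP-D3(BJ)/def2-SVP in the gas phase.

B: How far has the bond change come at the transition state?

A: Judged by how far the bond change has come at the transition state, 16% (under 40% early, over 60% late), the transition state is early; the per cent of the stretch says where it lies on the way, which is another measure. Along the path the bonds change in one stage.

B: At what point of the stretch is C5-O8 half changed?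

A: C5-O8 is half changed at 61% of the stretch of the path in which the bonds change.

B: And C5-O8 at a point past that?

A: At 74% of the stretch of the path in which the bonds change the electronic energy at B3LYP-D3(BJ)/def2-SVP in the gas phase is 5.8 kcal/mol below the minimum at the reactant end of the path, with C5-O8 at 1.74 Å (bond order 0.73). The point at 74% of that stretch is not the path's end: its energy stands 25.0 kcal/mol above the minimum at the product end of the path. The step comes out at a -30.8 kcal/mol reaction energy in electronic energy between the minima at the two ends of the path at B3LYP-D3(BJ)/def2-SVP in the gas phase. B3LYP-D3(BJ)/def2-SVP puts this step's reaction energy too high: on the same geometries ωB97M-V/def2-TZVP gives -38.8 kcal/mol.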